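The question is which bonds change in the step `[H]/N=[C:4]1/[CH2:5][C:2]1(C)[OH:9]>>C[C:2](=[O:9])[CH:5]=[C:4]=N.[H][H]`, and what barrier that step carries. The reactant `[H]/N=[C:4]1/[CH2:5][C:2]1(C)[OH:9]` is a three-membered carbon ring: C2 bears a methyl group and the hydroxyl group made of O9 and H9, C4 bears the imine nitrogen with its own hydrogen, and C5 is a methylene carbon holding H5 and a second hydrogen. This step is classed by the bonds that change in it: a hydrogen-hydrogen bond forms, a carbon-carbon bond breaks, a carbon-hydrogen bond breaks, a hydrogen-oxygen bond breaks, a carbon-carbon single bond becomes a double bond and a carbon-oxygen single bond becomes a double bond; the other members are steps that start from one molecule, taken from two public data sets and computed anew, that share this pattern. The class takes in which changing bonds share an atom and leaves out all else in a structure; in size the members go up to 8 non-hydrogen atoms. One molecule enters the step and two leave it. The O9-H9 bond breaks, C5-H5 breaks, and the new bond H9-H5 forms, which gives dihydrogen, `[H][H]`. C2-C4 breaks, and the ring opens. C5-C4 rises to a double bond, and C2-O9 rises to a double bond. The open-chain product `C[C:2](=[O:9])[CH:5]=[C:4]=N` is a methyl ketone with its carbonyl carbon at C2 and O9 as the carbonyl oxygen; C5 now bears one hydrogen, and C4 stands between two double bonds, one to C5 and one to the nitrogen. At the saddle point the reacting atoms H9, H5, C5, C4, C2 and O9 form a ring of six atoms. One level throughout, B3LYP-D3(BJ)/def2-SVP, gas phase, geometries and harmonic frequencies included; in this class one molecule passes through the saddle point; each barrier is taken from the minimum at the reactant end of the path. A barrier with zero-point energy is the electronic barrier plus the change in the energy that vibrations retain at absolute zero. For this step the calculation gives 69.6 kcal/mol in electronic energy and 62.9 kcal/mol with zero-point energy: its correction is -6.7 kcal/mol. Among 41 steps of this class the correction runs from -8.4 kcal/mol to -6.2 kcal/mol in four cases of five, with -7.3 kcal/mol as its median; the step told here lies inside that range. To estimate a further step of this class, take 7.3 kcal/mol off its electronic barrier and expect to be within 1.1 kcal/mol, as for at least four in five counted steps. Here: 62.3 kcal/mol with the median correction, 62.9 kcal/mol by the calculation: 0.6 kcal/mol apart, inside the margin. On the same geometries the more reliable ωB97M-V/def2-TZVP gives this step an electronic barrier of 80.0 kcal/mol.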